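Notes on one pair: the ethoxy member, `CCO[C:5]1=[CH:4][CH:8]=[CH:3][C:1](C)(C)[S:7]1>>CCO[C:5](/[CH:4]=[CH:8]\[CH:3]=[C:1](C)C)=[S:7]`, and the 2-pyridyl member, `C[C:1]1(C)[CH:3]=[CH:8][CH:4]=[C:5](c2ccccn2)[S:7]1>>C[C:1](C)=[CH:3]/[CH:8]=[CH:4]\[C:5](c1ccccn1)=[S:7]`.

The two reactions shown share their class: either one, taken from left to right as drawn, is a six-electron ring opening of a 2H-thiopyran, in which the bond from sulfur to the saturated ring carbon breaks, to an open-chain thiocarbonyl compound with a cis middle double bond.

The single change between the two structures is the group on C5: an ethoxy group, bound through its oxygen, in the ethoxy member, and a 2-pyridyl group, bound through the ring carbon next to the ring nitrogen, in the 2-pyridyl member. On the left-hand side of each reaction stands a six-membered ring of one sulfur and five carbons, with two methyl groups on the saturated carbon. On the right-hand side stands an open chain with a thiocarbonyl group at one end and a carbon bearing the two methyl groups at the other. The atoms and bonds that change are the same in both members. S7-C1 breaks, and the right-hand side has no bond between those two atoms. S7-C5 rises to a double bond. C4-C5 drops to a single bond. C8-C4 rises to a double bond. C3-C8 drops to a single bond. C1-C3 rises to a double bond. On both sides the changed group stands directly on C5, which is itself one of the atoms whose bonds change. On the left-hand side C5 is the ring neighbour of S7, the sulfur end of the bond that breaks.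

Right-hand side less left-hand side, taken between the reactant and the product, each at its lowest located minimum: that is either member's reaction energy; what is compared throughout is the electronic reaction energy in the gas phase; lower means more negative or less positive, and a lower member is named only where the two differ by more than 1.0 kcal/mol; structures are not part of the comparison: reactants and products are those optimised at B3LYP-D3(BJ)/def2-SVP for both levels.

For the reaction energy at B3LYP-D3(BJ)/def2-SVP the calculation returns -1.3 kcal/mol for the ethoxy member and 12.8 kcal/mol for the 2-pyridyl member; the ethoxy member's reaction energy is the lower of the two, by 14.1 kcal/mol.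

The reaction energies at B3LYP-D3(BJ)/def2-TZVP are -0.9 kcal/mol (the ethoxy member) and 13.2 kcal/mol (the 2-pyridyl member); the ethoxy member's reaction energy is the lower of the two, by 14.1 kcal/mol.

Subtracting the ethoxy member's reaction energy from the 2-pyridyl member's gives the energy of a formal exchange: the 2-pyridyl member's reaction forwards, the ethoxy member's backwards.

On going from B3LYP-D3(BJ)/def2-SVP to B3LYP-D3(BJ)/def2-TZVP the reaction energy of the ethoxy member shifts by +0.4 kcal/mol, the one of the 2-pyridyl member by +0.4 kcal/mol; the difference is +14.1 kcal/mol both times: unchanged to the tenth.

From 242 reactions of this class 263 pairs were formed and counted: one reaction energy shifts by 0.6 kcal/mol and a pair's difference by 0.4 kcal/mol (median sizes); in eight pairs out of ten the difference changes by 0.7 kcal/mol at most; a lower member is named at B3LYP-D3(BJ)/def2-SVP in 222 pairs; at B3LYP-D3(BJ)/def2-TZVP that member stays lower in 216, gives way in none, and the call is too close in 6; this pair was itself counted.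

If the pair is a new one of this class, the difference at B3LYP-D3(BJ)/def2-SVP is kept as the estimate at B3LYP-D3(BJ)/def2-TZVP, with 0.7 kcal/mol either way covering eight cases out of ten; the lower member stays the lower in 216 of 222 pairs that can be ranked; the 0.4 kcal/mol of a difference compares with 0.6 kcal/mol for a reaction energy on its own: larger, though not double; what is measured is the change of level, not the error of either level.

The rule holds exactly here: the difference is the same to the tenth at both settings; at B3LYP-D3(BJ)/def2-SVP as at B3LYP-D3(BJ)/def2-TZVP, the lower reaction energy belongs to the ethoxy member.

How often such an estimate holds was counted on some computed cases of the class; for further cases it may hold less often.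

On the same geometries the more reliable ωB97M-V/def2-TZVP gives reaction energies of +5.5 kcal/mol for the ethoxy member and +20.3 kcal/mol for the 2-pyridyl member. In electronic energy the step for the ethoxy member is therefore uphill, not downhill.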